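The bonds to be made and broken in `CC[S:4]([CH2:6][CH3:8])=[N:3]S(=O)(=O)c1cccc(F)c1>>[CH2:8]=[CH2:6].CC[S:4][NH:3]S(=O)(=O)c1cccc(F)c1` are H8-N3, which forms, and H8-C8 and C6-S4, which break. The step drawn here, read from left to right, is a syn elimination of a sulfilimine over five centres, the nitrogen taking the beta hydrogen, giving an alkene and a sulfenamide. The reactant has a sulfur atom, S4, that carries two ethyl groups and is drawn with a double bond to N3. One of these ethyl groups is the reacting one: its methylene carbon C6 is bonded to S4, and its methyl carbon C8 bears H8 along with two further hydrogens. Apart from S4 at C6, these two carbons carry only hydrogen. N3 has no hydrogen in the reactant, and its other substituent is a sulfonyl group, a sulfur atom with two doubly bonded oxygens. That sulfonyl sulfur is joined to a six-membered benzene ring with fluorine in the meta position. H8 passes from C8 to N3. C8-C6 rises to a double bond, and this pair of carbons, each now a methylene end, makes up ethene. In the sulfenamide, S4 has two single bonds, one to the ethyl group and one to N3, and the sulfur-nitrogen bond is drawn single. N3 in this product is bonded to S4, H8 and the sulfonyl sulfur. Both sides of the reaction are drawn without formal charges. A barrier is counted from the reactant at its lowest located minimum; the level is B3LYP-D3(BJ)/def2-SVP throughout, and the kind of energy is electronic; no structure was relaxed in a solvent model: each such model acts on the gas-phase geometries as they are. For this step a barrier of 23.4 kcal/mol in the gas phase stands beside one of 25.6 kcal/mol in a conductor-like polarizable continuum model of toluene: the change of medium shifts the barrier by +2.2 kcal/mol. Among the steps counted for the class, 95 in all, the shifts centre on a median of +1.9 kcal/mol, with eight of ten inside +0.7 kcal/mol to +2.5 kcal/mol; this step belongs to those counted and lies within that span. When a further step of the class is taken up, the barrier in the conductor-like model of toluene is estimated as the one in the gas phase plus 1.9 kcal/mol, in most cases within 1.2 kcal/mol (so far does the span reach from its median); the margin takes up the spread of the shift: how near a continuum model comes to a real solvent is another matter; with 1.2 kcal/mol of margin on 1.9 kcal/mol, eight cases of ten share the sign of the shift, while its size runs from +0.7 kcal/mol to +2.5 kcal/mol: which way is settled, how far is not. Taking this step as the case, 23.4 kcal/mol plus 1.9 kcal/mol is 25.3 kcal/mol; in the conductor-like model of toluene the calculation finds 25.6 kcal/mol, and that leaves 0.3 kcal/mol, inside the margin; the barrier in the gas phase, left as it is, lies 2.2 kcal/mol from the value computed in the conductor-like model of toluene.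

How often such an estimate holds was counted on some computed cases of the class; for further cases it may hold less often.

This step's gas-phase barrier is better taken from ωB97M-V/def2-TZVP, which on the same geometries gives 35.2 kcal/mol.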